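`Fc1ccccc1[CH2:4][OH:6].CC(C)[CH:8]=[O:5]`

C4 carries an aromatic ring with a fluorine ortho to it, the hydroxyl oxygen O6 and the hydrogen H4, and O6 carries H6. C8 is an aldehyde carbon bearing an isopropyl group, with a double bond to O5. The step as drawn: `Fc1ccccc1[CH2:4][OH:6].CC(C)[CH:8]=[O:5]>>Fc1ccccc1[CH:4]=[O:6].CC(C)[CH2:8][OH:5]`.

The step drawn here, read from left to right, is an uncatalysed transfer of two hydrogens from an alcohol to a carbonyl group.

Which bonds change? H4-C4 and O6-H6 break, while H4-C8 and H6-O5 form. C4-O6 rises to a double bond and C8-O5 drops to a single bond.

How high should the climb be, judged from the structures alone? The forecaster reasoned that both hydrogens would move in one concerted motion. The forecaster argued that no metal or acid would help polarise the carbonyl. The ring on C4 should ease the departure of H4 as a hydride, with the ortho fluorine slightly counteracting it. The isopropyl group on C8 should make C8 a somewhat reluctant acceptor and push the climb up a little.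

Which way should the balance of the two sides lie? The forecaster reasoned that moving the carbonyl onto the benzylic carbon would gain conjugation with the ring. The exchange should therefore run downhill, with the ortho fluorine trimming that slightly.

As a convention, energies are given in electronic energy at ωB97M-V/def2-TZVP//B3LYP-D3(BJ)/def2-SVP in the gas phase, unless something else is named, and a barrier is counted from the separated molecules. The calculation puts the step at a barrier in electronic energy above the separated molecules at ωB97M-V/def2-TZVP//B3LYP-D3(BJ)/def2-SVP in the gas phase that comes to 25.1 kcal/mol. On the height of the climb, the blind forecast of 33.0 kcal/mol for the barrier in electronic energy above the separated molecules at ωB97M-V/def2-TZVP//B3LYP-D3(BJ)/def2-SVP in the gas phase was 7.9 kcal/mol too high.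

What do the vibrations do to that number? The saddle point then carries a barrier in electronic energy with zero-point energy above the separated molecules at ωB97M-V/def2-TZVP//B3LYP-D3(BJ)/def2-SVP in the gas phase that comes to 22.5 kcal/mol. Next comes a barrier in enthalpy above the separated molecules at ωB97M-V/def2-TZVP//B3LYP-D3(BJ)/def2-SVP in the gas phase that comes to 21.7 kcal/mol.

Which number speaks to the rate? That number is the reversible work of bringing the two molecules to the saddle point at fixed temperature and pressure. The step shows a barrier in free energy (harmonic, 1 atm) above the separated molecules at ωB97M-V/def2-TZVP//B3LYP-D3(BJ)/def2-SVP in the gas phase that comes to 35.6 kcal/mol.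

Two choices remain inside that quantity: the low modes and the standard state. The low modes bring a barrier in free energy (low modes after Grimme, 1 atm) above the separated molecules at ωB97M-V/def2-TZVP//B3LYP-D3(BJ)/def2-SVP in the gas phase that comes to 36.6 kcal/mol. The standard state brings a barrier in free energy (harmonic, 1 M) above the separated molecules at ωB97M-V/def2-TZVP//B3LYP-D3(BJ)/def2-SVP in the gas phase that comes to 33.7 kcal/mol. With both choices made, the step has a barrier in free energy (low modes after Grimme, 1 M) above the separated molecules at ωB97M-V/def2-TZVP//B3LYP-D3(BJ)/def2-SVP in the gas phase that comes to 34.7 kcal/mol.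

Where does the step lead? The path ends with a reaction energy of 1.4 kcal/mol in electronic energy between the minima at the two ends of the path at ωB97M-V/def2-TZVP//B3LYP-D3(BJ)/def2-SVP in the gas phase. It also carries a reaction energy of 0.5 kcal/mol in electronic energy between the minima at the two ends of the path at B3LYP-D3(BJ)/def2-SVP in the gas phase. The two sides show a reaction energy of -1.0 kcal/mol in electronic energy between the separate, relaxed molecules of the two sides at ωB97M-V/def2-TZVP//B3LYP-D3(BJ)/def2-SVP in the gas phase. The blind forecast of -4.0 kcal/mol for the reaction energy in electronic energy between the separate, relaxed molecules of the two sides at ωB97M-V/def2-TZVP//B3LYP-D3(BJ)/def2-SVP in the gas phase was 3.0 kcal/mol too low.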